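`CO[c:3]1[cH:4][cH:6]o[cH:2]1.CC[CH:9]=[O:5]>>CC[C@H:9]1[C@@H:6]2O[C@@H:2]([C:3](OC)=[CH:4]2)[O:5]1`

`CO[c:3]1[cH:4][cH:6]o[cH:2]1.C[CH:9]=[O:5]>>CO[C:3]1=[CH:4][C@H:6]2O[C@@H:2]1[O:5][C@H:9]2C`

The two reactions drawn here belong to one class: read from left to right, each is a hetero-Diels-Alder reaction of a diene with a heterodienophile.

In both the ethyl member and the methyl member the diene is one and the same molecule: a furan ring with a methoxy group on C3. C2 and C6 are the two ring carbons bonded to the ring oxygen, and C4 stands between C3 and C6. The heterodienophile in each member is an aldehyde, with its carbonyl group between C9 and O5. The same two bonds form in both reactions: C6-C9 joins one end of the diene to the carbonyl carbon, and C2-O5 joins the other end to the carbonyl oxygen. No bond breaks. C9-O5 drops to a single bond, C4-C3 rises to a double bond, and C6-C4 and C3-C2 each drop to a single bond. The one group that is changed sits directly on C9, an atom that gains a bond: the ethyl member has an ethyl group there, from propanal, and the methyl member a methyl group, from acetaldehyde. Each product is a bridged bicycle with C2 and C6 as bridgeheads, linked by the original ring oxygen, by the pair C3 and C4, and by the pair O5 and C9. A six-membered ring runs through C6, C4, C3, C2, O5 and C9, and C2 carries two oxygens.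

At 1.0 kcal/mol or less a gap counts as too close to call; no structure is optimised anew for either level: the geometries are those of B3LYP-D3(BJ)/def2-SVP; the two barriers have one kind of zero: the separated molecules; every barrier below is an electronic energy in the gas phase.

The ethyl member comes to a barrier of 31.8 kcal/mol at B3LYP/def2-SVP, the methyl member to one of 30.3 kcal/mol, a gap of 1.5 kcal/mol with the methyl member as the lower.

At B3LYP-D3(BJ)/def2-SVP, the ethyl member has a barrier of 24.9 kcal/mol and the methyl member one of 24.2 kcal/mol; at 0.7 kcal/mol apart the two are too close to call.

With the change of level the ethyl member's barrier moves by -6.9 kcal/mol and the methyl member's by -6.1 kcal/mol; the gap, the methyl member's barrier less the ethyl member's, goes from -1.5 kcal/mol to -0.7 kcal/mol: a move of 0.8 kcal/mol.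

Across 509 counted pairs of 516 reactions in this class, the median size of a barrier's move is 7.2 kcal/mol, that of a gap's move 0.3 kcal/mol; 0.8 kcal/mol or less holds for eight of ten gaps; counted over the 349 pairs whose gap is called at B3LYP/def2-SVP: the same order at B3LYP-D3(BJ)/def2-SVP in 322, the other order in 2, too close to call in 25; this pair is among those counted.

For a further pair of this class, take the gap at B3LYP/def2-SVP as the estimate of the gap at B3LYP-D3(BJ)/def2-SVP, usually to within 0.8 kcal/mol; a single barrier is another matter: its median move, 7.2 kcal/mol, is at least twice the gap's, 0.3 kcal/mol; how true either level is lies outside these numbers.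

This pair's own move of the gap, 0.8 kcal/mol, lies within the 0.8 kcal/mol of eight in ten; and the order that is called at B3LYP/def2-SVP cannot be called at B3LYP-D3(BJ)/def2-SVP.

How often such an estimate holds was counted on some computed cases of the class; for further cases it may hold less often.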